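The question is which bonds change in the step `C=[C:6]=[CH:8][C:3](=[O:1])[NH:2]C>>C=[C:6]([CH:8]=[C:3]=[O:1])[NH:2]C`, and what can be said of its barrier. On the reactant side the carbonyl carbon C3 carries three neighbours: the oxygen O1, the nitrogen N2 and the carbon C8. N2 bears one hydrogen and a methyl group. C8 bears one hydrogen and a double bond to C6, the central carbon of an allene, and the second double bond of C6 runs to a terminal methylene group. Its class: steps of two public data sets, computed anew, in which bonds between the same elements form, break and change their order in the same pattern. The reactant `C=[C:6]=[CH:8][C:3](=[O:1])[NH:2]C` is an amide whose acyl chain ends in an allene, and the product `C=[C:6]([CH:8]=[C:3]=[O:1])[NH:2]C` is its isomer: every atom of the one stands in the other, and each hydrogen stays on the atom that carries it. In the reactant N2 and C6 have no bond between them; C3 and C8 lie on the chain that links them. In the step N2 changes its carbon partner: N2-C3 breaks and N2-C6 forms, with the methyl group and the hydrogen still on N2. C8-C6 drops to a single bond and C3-C8 rises to a double bond. C3-O1 is drawn as a double bond on both sides. The methylene group keeps its double bond to C6. At the saddle point four of the five labelled atoms form a ring, N2, C3, C8 and C6, and O1 stands outside that ring. New in the product are a ketene, in which C3 bears C8 and O1 alone, and an enamine carbon, C6, which now bears N2. On geometries from B3LYP-D3(BJ)/def2-SVP throughout: electronic energies in the gas phase, with barriers from the minimum at the reactant end of the path. From M06-2X/def2-TZVP to ωB97M-V/def2-TZVP this step's barrier goes from 43.4 kcal/mol to 41.8 kcal/mol: by -1.6 kcal/mol. Of its class 181 steps are computed alike: for them that move has a median of -1.5 kcal/mol, and eight of ten lie between -2.2 kcal/mol and -0.9 kcal/mol: this step lies inside that span. What to allow for on a next step of this class computed alike: 0.7 kcal/mol around the barrier at M06-2X/def2-TZVP with the class's median added, as in eight of ten or more of these steps. This step's own sum, 41.9 kcal/mol, misses its barrier at ωB97M-V/def2-TZVP by 0.1 kcal/mol: within the allowance; taken as it is, the barrier at M06-2X/def2-TZVP misses that at ωB97M-V/def2-TZVP by 1.6 kcal/mol; this step is one of the 181 steps counted.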